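What has to happen to the bonds when `Clc1cccc([C:7]2=[CH:1][C@@H:5]3O[C@H:2]2[CH:8]=[CH:4]3)c1>>Clc1cccc([C:7]#[CH:1])c1.o1[cH:5][cH:4][cH:8][cH:2]1` is read from left to right, and what barrier does the calculation give for it?

Start with the bonds that have to go: C5-C1 and C2-C7 both break, while the four others that change, C5-C4, C8-C2, C7-C1 and C4-C8, stay bonded and change their order.

The step drawn here, read from left to right, is a retro-Diels-Alder loss of an alkyne from a 7-oxanorbornadiene to a furan.

Look at the left-hand structure atom by atom. It is a bicycle with C5 and C2 as bridgeheads, each carrying one hydrogen, and three bridges join them. The oxygen is a bridge of one atom, bonded to both C5 and C2. C1 and C7 make a bridge of two carbons with a double bond between them: C1 is bonded to C5 and carries one hydrogen, and C7 is bonded to C2 and carries the aryl group, a phenyl ring with chlorine meta to C7. C8 and C4 make the other two-carbon bridge, also a double bond, with C8 on C2 and C4 on C5, and each of them carries one hydrogen. The six carbons C5, C1, C7, C2, C8 and C4 form a six-membered ring, and the oxygen spans it across C5 and C2.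

The two bonds that break tie C1 and C7 to the bridgeheads. Those two carbons leave as one molecule, in which C7-C1 rises to a triple bond. What remains is the five-membered ring of the oxygen, C5, C4, C8 and C2. In it, C5-C4 and C8-C2 each rise to a double bond, and C4-C8 drops to a single bond.

Both barriers are electronic energies in the gas phase, counted from the reactant at its lowest located minimum, on geometries from B3LYP-D3(BJ)/def2-SVP.

This step's barrier is 37.7 kcal/mol at M06-2X/def2-TZVP and 41.7 kcal/mol at ωB97M-V/def2-TZVP: it moves by +4.0 kcal/mol.

The class's own record, 153 steps computed alike: a median move of +3.8 kcal/mol, eight of ten from +3.4 kcal/mol to +4.3 kcal/mol: this step lies inside that span.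

A next step of this class computed alike: its barrier at M06-2X/def2-TZVP plus the class's median, give or take 0.5 kcal/mol, is what to expect at ωB97M-V/def2-TZVP: it held in eight of ten or more of these steps.

For this step too the sum came within the allowance: 41.5 kcal/mol, 0.2 kcal/mol from its barrier at ωB97M-V/def2-TZVP.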